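The question is which bonds change in `C[C:9](C)=[C:5]=O.COC[C:8]#[C:4]C>>COC[C:8]1=[C:4](C)[C:5](=O)[C:9]1(C)C`, what sits at the labelled atoms, and how far the barrier of this step depends on the kind of calculation. C9 of the ketene carries two methyl groups and is double-bonded to C5, and C5 carries a doubly bonded oxygen as its other partner. C8 of the alkyne carries a methoxymethyl group, with the methylene carbon bonded to C8 and the ether oxygen bonded to that methylene; C4 carries a methyl group. As drawn, from left to right, this step is a [2+2] cycloaddition of a ketene with an alkyne to a cyclobutenone.

The ketene supplies the adjacent carbons C9 and C5, and the alkyne supplies C8 and C4. Two bonds form between the partners: C9-C8 and C5-C4. The pairing as drawn joins C9, the carbon with the two methyl groups, to C8, the carbon with the methoxymethyl group, and joins C5, the carbon with the oxygen, to C4, the carbon with the methyl group. C9-C5 drops to a single bond. C4-C8 is a triple bond in the alkyne and a double bond in the product. The carbon-oxygen double bond at C5 is drawn the same on both sides, and the ether linkage stands outside the list of changes. Hydrogen stays where it is, and every atom of the two partners ends up in the one product. New in the product is a four-membered carbon ring: C9 is now a quaternary centre bearing its two methyl groups, C5 is a ring ketone carbon, and C4 and C8 are the alkene carbons of the ring, bearing the methyl and the methoxymethyl group.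

Barriers from the separated molecules, in electronic energy, in the gas phase, on geometries optimised at B3LYP-D3(BJ)/def2-SVP. This step's barrier is 25.0 kcal/mol at M06-2X/def2-TZVP and 23.7 kcal/mol at ωB97M-V/def2-TZVP: it moves by -1.3 kcal/mol. Of its class 33 steps are computed alike: for them that move has a median of -0.8 kcal/mol, and eight of ten lie between -1.4 kcal/mol and +0.3 kcal/mol: this step lies inside that span. A next step of this class computed alike: its barrier at M06-2X/def2-TZVP plus the class's median, give or take 1.1 kcal/mol, is what to expect at ωB97M-V/def2-TZVP: it held in eight of ten or more of these steps. On this step itself 25.0 kcal/mol with the median added gives 24.2 kcal/mol, 0.5 kcal/mol from the 23.7 kcal/mol at ωB97M-V/def2-TZVP: within that allowance; taken as it is, the barrier at M06-2X/def2-TZVP misses that at ωB97M-V/def2-TZVP by 1.3 kcal/mol; this step is itself among the 33 steps counted.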